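Trust nothing here that cannot be pointed to on the drawing, so the drawing comes first: `N#CC[C:6]#[N+:1][S-:8].FC(F)(F)[N:4]=[CH2:7]>>N#CC[C:6]1=[N:1][S:8][N:4](C(F)(F)F)[CH2:7]1`.

What can be read off it with no calculation at all? On the left, C6 carries a methylene group, and that methylene carries a cyano group. C6 is triply bonded to N1, which holds a formal positive charge. N1 is joined to S8, which holds a formal negative charge and has no other neighbour. In the second molecule C7 is a methylene end, double-bonded to N4, and N4 bears the trifluoromethyl group.

Now the right-hand side. The product as drawn holds a five-membered ring. Its members are C6, N1, S8, N4 and C7. The methylene with its cyano group stays on C6, and the trifluoromethyl group stays on N4. The triple bond of that cyano group is drawn alike on both sides.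

Two bonds form: C6-C7 and S8-N4. C7-N4 drops to a single bond. C6-N1, triple on the left, stands double on the right. On the right S8 has two neighbours, N1 and N4, and N4 has three: S8, C7 and the carbon of the trifluoromethyl group.

The step drawn here, read from left to right, is a 1,3-dipolar cycloaddition of a nitrile sulfide to an imine. This way round is one of two ways in which these two partners could add; calculation alone does not settle which way such partners take in an experiment.

The drawing has now given all it can, and the rest must come from the calculation. What follows is electronic energy at B3LYP-D3(BJ)/def2-SVP in the gas phase, with each barrier counted from the complex of the two partners, wherever nothing else is named. Bond orders are Wiberg bond orders in the IAO basis.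

How far is C6 from C7 at the opening of the stretch, and how far is S8 from N4? At 1% of the stretch of the path in which the bonds change, the electronic energy at B3LYP-D3(BJ)/def2-SVP in the gas phase is 10.0 kcal/mol above the complex of the two partners, with C6-C7 at 2.63 Å (bond order 0.07), S8-N4 at 3.05 Å (0.06).

Keep C6, C7, S8 and N4 in view. Where along that stretch does the transition state lie? The transition state lies at 36% of the stretch of the path in which the bonds change.

How high does it stand? The calculation arrives at a barrier that comes to 14.6 kcal/mol above the complex of the two partners, in electronic energy at B3LYP-D3(BJ)/def2-SVP in the gas phase. Beside it stands a barrier that comes to 17.4 kcal/mol above the complex of the two partners, in electronic energy at ωB97M-V/def2-TZVP//B3LYP-D3(BJ)/def2-SVP in the gas phase.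

How far have the two forming bonds come at that summit? At the transition state the two forming bonds stand, on average, at 29% of their change in bond order; under 40% counts as early and over 60% as late, so it is early; the per cent of the stretch measures something else, the place on the way. The path has a single stage.

And what do C6-C7 and S8-N4 show toward the close of the stretch? At 97% of the stretch of the path in which the bonds change, the electronic energy at B3LYP-D3(BJ)/def2-SVP in the gas phase is 19.7 kcal/mol below the complex of the two partners, with C6-C7 at 1.53 Å (bond order 0.97), S8-N4 at 1.98 Å (0.80).

The path goes on beyond the point at 97% of that stretch: the energy there is still 6.8 kcal/mol above the minimum at the product end of the path. The calculation gives a reaction energy of -26.5 kcal/mol between the minima at the two ends of the path, in electronic energy at B3LYP-D3(BJ)/def2-SVP in the gas phase. On the same geometries the more reliable ωB97M-V/def2-TZVP gives this step a reaction energy of -37.5 kcal/mol.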